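Two partners meet here: a nitrile sulfide, `Clc1ccc([C:6]#[N+:2][S-:3])cc1`, and propene, `C[CH:8]=[CH2:1]`. On the nitrile sulfide a para-chlorophenyl ring sits on C6, and the chain runs from C6 through N2 to S3, with a triple bond between C6 and N2, a formal positive charge on N2 and a formal negative charge on S3. N2 and S3 carry no further group, so the aryl ring is the one substituent at the reacting atoms of this partner. On propene, C8 bears the methyl group and one hydrogen, and C1 is the unsubstituted methylene end.

The step as drawn is `Clc1ccc([C:6]#[N+:2][S-:3])cc1.C[CH:8]=[CH2:1]>>C[C@@H:8]1[C:6](c2ccc(Cl)cc2)=[N:2][S:3][CH2:1]1`. Two new bonds are required: C6-C8 forms and S3-C1 forms in the same step. C8-C1 drops to a single bond, and C6-N2, drawn triple in the reactant, is drawn double in the product. The product has a five-membered ring made of C8, C6, N2, S3 and C1, and the formal charges drawn on N2 and S3 are gone. The orientation can also be read directly: the methyl-bearing C8 is bonded to the aryl-bearing C6, and the unsubstituted C1 is bonded to sulfur, so the methyl group and the aryl ring stand on neighbouring ring carbons. C8 is a stereocentre in the product, drawn with one configuration, and sulfur keeps its bond to nitrogen.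

How high does the saddle point between these partners and this ring stand?

No structure was relaxed in a solvent: each number there rests on single points at the gas-phase geometries and is set against the gas phase; energies are electronic, at B3LYP-D3(BJ)/def2-SVP, the barrier counted from the complex of the two partners; 0.5 kcal/mol or less counts as about the same. C6 and S3 are the two ends of the chain of the nitrile sulfide, and C8 and C1 are the two ends of the double bond of propene. For this step the calculation gives a barrier of 13.3 kcal/mol in the gas phase. The chlorine sits on the aryl ring opposite the carbon that joins C6. In acetonitrile the conductor-like model raises the barrier by 1.0 kcal/mol and SMD raises it by 1.0 kcal/mol. The methyl group on C8 is the one substituent that propene brings to the ring of the product. In toluene the conductor-like model raises the barrier by 0.5 kcal/mol and SMD raises it by 0.8 kcal/mol: the first counts as about the same as in the gas phase. The aryl ring remains a substituent on C6 in the product. Between the two solvents in the conductor-like model the barrier differs by 0.5 kcal/mol, which counts as about the same. By charge is meant the IAO charge. The labelled atoms are C6, N2 and S3 of the nitrile sulfide and C8 and C1 of propene; at them C6-C8 and S3-C1 form, C6-N2 passes from triple to double as drawn, and C8-C1 drops to a single bond. Signs aside, the labelled atoms bear about as much charge at the transition state as at the reactant end of the path. Of every 100 steps computed alike whose labelled atoms bear about as much charge, signs aside, at the transition state, acetonitrile in the conductor-like model lowers the barrier in 47, leaves it about the same in 35 and raises it in 18: this step is one of the 18 with the higher barrier; in SMD acetonitrile raises this step's barrier.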